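`C[c:6]1[n:9][n:8][n:4](-c2ccncc2)[n:1]1`

The question is what exchanging the group on N4 does to the loss of dinitrogen from the tetrazole ring in `C[c:6]1[n:9][n:8][n:4](-c2ccncc2)[n:1]1` and `C[c:6]1[n:9][n:8][n:4](-c2ccc(F)cc2)[n:1]1`. As drawn, each five-membered ring holds C6, N9, N8, N4 and N1, with a methyl group on C6 and an aryl group on N4. The 4-pyridyl member reacts as `C[c:6]1[n:9][n:8][n:4](-c2ccncc2)[n:1]1>>C[C:6]#[N+:1][N-:4]c1ccncc1.[N:9]#[N:8]`, and the 4-fluorophenyl member reacts as `C[c:6]1[n:9][n:8][n:4](-c2ccc(F)cc2)[n:1]1>>C[C:6]#[N+:1][N-:4]c1ccc(F)cc1.[N:9]#[N:8]`. C6-N9 and N4-N8 break, N8 and N9 leave as dinitrogen, and the drawn product has a triple bond between C6 and N1 with a formal negative charge on N4. The change sits directly on a reacting atom: N4 loses its bond to N8 and keeps the aryl group, which is 4-pyridyl in one member and 4-fluorophenyl in the other. The methyl group and the ring atoms are the same in both.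

The forecaster reasoned that N4 would start to take on the negative charge it carries in the product. It expected the ring nitrogen of the 4-pyridyl group to take up that density from N4. The forecaster judged that the 4-fluorophenyl group would offer weaker stabilization of that charge. It concluded that the 4-pyridyl member would have the lower barrier. The forecaster assumed that only part of the charge would be present at the transition state, and it expected a muted effect on the barrier.

Unless something else is named, an energy here is an electronic energy at ωB97M-V/def2-TZVP on geometries from B3LYP-D3(BJ)/def2-SVP in the gas phase, and a barrier is counted from the minimum at the reactant end of the path. The blind forecast that the 4-pyridyl member would have the lower barrier holds: the barrier in electronic energy above the minimum at the reactant end of the path at ωB97M-V/def2-TZVP//B3LYP-D3(BJ)/def2-SVP in the gas phase for the 4-pyridyl member, 44.9 kcal/mol, is lower than that for the 4-fluorophenyl member, 46.8 kcal/mol. On the size of the gap, the blind forecast of 1.5 kcal/mol for the gap by which the 4-pyridyl member would lie below the other, both barriers taken in electronic energy above the minimum at the reactant end of the path at ωB97M-V/def2-TZVP//B3LYP-D3(BJ)/def2-SVP in the gas phase, came out 0.4 kcal/mol too small, which counts as a hit. Set side by side in the calculation, the barrier in electronic energy above the minimum at the reactant end of the path at ωB97M-V/def2-TZVP//B3LYP-D3(BJ)/def2-SVP in the gas phase of the 4-pyridyl member lies 1.9 kcal/mol below that of the 4-fluorophenyl member.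

The bond to ask about at the transition state is N4-N8, on the atom bearing the varied group, and then C6-N9. The bond orders are of Wiberg's kind, in the IAO basis, at B3LYP-D3(BJ)/def2-SVP. The two members are about the same in the C6-N9 distance, the N4-N8 distance, the share of its change in bond order that C6-N9 has made and the share of its change in bond order that N4-N8 has made, all at the transition state. The transition state is late in both members.

The step ends with the two products, and the reaction energy in electronic energy between the minima at the two ends of the path at ωB97M-V/def2-TZVP//B3LYP-D3(BJ)/def2-SVP in the gas phase for the 4-fluorophenyl member, 21.1 kcal/mol, is higher than that for the 4-pyridyl member, 17.4 kcal/mol. One further pair of barriers closes the answer: the 4-pyridyl member has a barrier of 37.4 kcal/mol in electronic energy above the minimum at the reactant end of the path at B3LYP-D3(BJ)/def2-SVP in the gas phase for the 4-pyridyl member, and the 4-fluorophenyl member has a barrier of 39.1 kcal/mol in electronic energy above the minimum at the reactant end of the path at B3LYP-D3(BJ)/def2-SVP in the gas phase for the 4-fluorophenyl member.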